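Read the two reactants as drawn. The imine `[H]/[N:1]=[CH:9]\C=C` has its carbon C9 doubly bonded to N1, which carries one hydrogen, and C9 also bears a vinyl group. The hydroxylamine `CC(O)[NH:3][OH:8]` has N3 bonded to one hydrogen, to the hydroxyl oxygen O8 and to a carbon that carries a methyl group and a hydroxyl group. H8 is the hydrogen on O8. In the product `C=C[C@H:9]([NH2:1])[N@H+:3]([O-:8])[C@@H](C)O` N3 is bonded to C9, the former H8 sits on N1, N3 is drawn with a positive charge and O8 with a negative one. So N3-C9 forms, H8-N1 forms and O8-H8 breaks, while C9-N1 drops to a single bond. The atoms N3, O8, H8, N1 and C9 make up the ring of five atoms at the transition state.

What would one expect from the structures alone? The forecaster reasoned that a ring of this size gives the hydrogen a tolerable angle and that N1 is a good base for it. It reasoned that the vinyl group would give up its conjugation with the imine. The forecaster judged N3 to be only a middling nucleophile, and it thought the charge-separated product should give little driving force. Attraction between the two partners was expected to bring the barrier down somewhat. On geometry, the forecaster pictured H8 somewhat closer to O8 than to N1. It expected the new carbon-nitrogen bond to be slightly further along than the new bond from N1 to hydrogen.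

The energies are electronic energies at B3LYP-D3/TZVP in the gas phase, each side as the set optimised it, each molecule on its own: the energies and the saddle point come from the RGD1 data set, which assigned the saddle point to this reaction with a trained classifier and reports no path followed from it at a DFT level. Ours are the bond orders (Wiberg, IAO basis) and the IAO charges, at B3LYP-D3(BJ)/def2-SVP on the set's geometries.

The optimised saddle point shows N3-C9 at 2.21 Å and H8-N1 at 1.14 Å and O8-H8 at 1.42 Å at the transition state. So the guess that H8 would sit closer to O8 than to N1 does not hold. For the carbon-nitrogen distance, the forecast of 1.95 Å for N3-C9 is 0.26 Å shorter than the calculated value. The forecast of 1.40 Å for H8-N1 is 0.26 Å longer than the calculated value. How far has each bond come? In terms of bond order, N3-C9 has made 39% of its change in bond order, and H8-N1 has made 72% of its change in bond order. The bond being given up by O8 can be set beside them: O8-H8 has made 72% of its change in bond order. Comparing the two new bonds, the blind forecast that N3-C9 would be further along than H8-N1 at the transition state does not hold: at the transition state, N3-C9 is less advanced than H8-N1. As to where this picture stands between the two sides, the saddle point is late.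

Now the energies. The calculation finds a barrier of 2.1 kcal/mol above the separate reactants. On that height: the blind forecast of 14.0 kcal/mol for the barrier lies 11.9 kcal/mol over the calculated value. Setting product against reactants yields a -4.8 kcal/mol reaction energy. For the way back there is a reverse barrier above the product that comes to 6.9 kcal/mol. A second calculation, at the more reliable ωB97M-V/def2-TZVP//B3LYP-D3(BJ)/def2-SVP and with each molecule at its lowest located minimum, gives this step a forward barrier of 12.0 kcal/mol.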